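`FC(F)(F)[C:3]#[N+:1][O-:4].C/[N:7]=[CH:5]/CCC#N`

The bonds to be made are C3-N7 and O4-C5, in the step `FC(F)(F)[C:3]#[N+:1][O-:4].C/[N:7]=[CH:5]/CCC#N>>C[N:7]1[C:3](C(F)(F)F)=[N:1][O:4][C@@H:5]1CCC#N`. Two bonds form, and no bond is drawn as breaking outright: C3-N1 is drawn triple on the left and double on the right, while N7-C5 drops to a single bond. The step drawn here, read from left to right, is a 1,3-dipolar cycloaddition of a nitrile oxide to an imine. Partner A is `[O-:4][N+:1]#[C:3]C(F)(F)F`, which bears N1, C3 and O4, and partner B is `C/[N:7]=[CH:5]/CCC#N`, which bears C5 and N7.

The drawing tells us what surrounds the reacting atoms: C3 carries the trifluoromethyl group, N7 a methyl group, and C5 a hydrogen and a chain that ends in a cyano group. The product contains a five-membered ring. In what follows, by bond order is meant the Wiberg bond order in the IAO basis, by charge the IAO charge, at B3LYP-D3(BJ)/def2-SVP. Several questions stay open. Do C3-N7 and O4-C5 grow in step, or does one of them run ahead? Where between reactant and product does the saddle point lie? Which partner gives up electrons on the way there?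

The optimised saddle point, which has a single imaginary frequency of 390i cm-1, shows lengths of 1.92 Å for C3-N7 and 3.28 Å for O4-C5 at the transition state. The path closes with C3-N7 at 1.38 Å at the product end of the path and O4-C5 at 1.44 Å. Along the path C3-N7 changes before O4-C5. In bond order, the bond order of O4-C5 at the transition state, 0.05, is smaller than that of C3-N7, 0.39. The other three bonds in question have a C3-N1 bond order of 2.02 at the transition state, an N7-C5 bond order of 1.81 and an O4-N1 bond order of 1.41. C3-N7 has covered 34% of the way to its product bond order, while O4-C5 has covered 6% of the way to its product bond order. On average the two forming bonds stand at 20% of their change in bond order, and the transition state is early. And the motion at the saddle point? C3-N7 makes up 86% of the stretching of the two forming bonds in the imaginary mode. The path runs in two stages through a single transition state, with no minimum between them.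

Which way has charge moved by this point? Partner B has given up 0.26 e of charge at the transition state, and partner A has taken up 0.26 e of charge at the transition state. For the nitrogen of partner B, the optimised structures show N7 with a charge of -0.28 e at the reactant end of the path and N7 with a charge of -0.14 e at the transition state. For the oxygen of partner A, they show O4 with a charge of -0.32 e at the reactant end of the path and O4 with a charge of -0.40 e at the transition state.

How high is the climb to this saddle point, and where does the step end? Unless something else is named, barriers are counted from the separated molecules and given in electronic energy, in the gas phase, at ωB97X-D/def2-SVP//B3LYP-D3(BJ)/def2-SVP. In the calculation, keeping the structures of the saddle point and of the minima on both sides as B3LYP-D3(BJ)/def2-SVP gave them, the barrier in electronic energy above the separated molecules in the gas phase is 2.1 kcal/mol at B3LYP-D3(BJ)/def2-SVP, 5.2 kcal/mol at M06-2X/6-31G(d), 5.7 kcal/mol at PBE0-D3(BJ)/def2-TZVP and 4.9 kcal/mol at ωB97X-D/def2-SVP. What does a continuum medium do to this barrier? The barrier, counted from the separated molecules, moves by 0.7 kcal/mol on the way from the gas phase into the SMD (solvation model based on density) continuum model of acetonitrile, at B3LYP-D3(BJ)/def2-SVP, in electronic energy: the two values count as about the same. Past the saddle point, the calculation places the end of the step at a -53.2 kcal/mol reaction energy between the separate, relaxed molecules of the two sides, in electronic energy at ωB97X-D/def2-SVP//B3LYP-D3(BJ)/def2-SVP in the gas phase.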